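`C[N+:6](C)([CH2:2][CH:9]=[CH2:4])[CH-:3][c:8]1ccccn1`

Student: What happens, bond by bond, when this ylide rearranges?

Tutor: Let us start with what the drawing itself tells us. N6 carries a formal positive charge and holds four carbon groups: two methyl groups, the allyl carbon C2 and the carbon C3. C3 is drawn with a formal negative charge and one hydrogen, and it is bonded to C8, a carbon of the pyridine ring that stands next to the ring nitrogen. From C2 the allyl chain runs on to C9, and C9 is double-bonded to the methylene end C4. The atoms in play thus form the chain C3, N6, C2, C9, C4. Here is the reaction as drawn: `C[N+:6](C)([CH2:2][CH:9]=[CH2:4])[CH-:3][c:8]1ccccn1>>C[N:6](C)[C@@H:3]([CH2:4][CH:9]=[CH2:2])[c:8]1ccccn1`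

As drawn, from left to right, this step is a [2,3]-sigmatropic rearrangement of an allylic sulfonium or ammonium ylide.

Now compare the two sides of the drawing. On the right, C4 is bonded to C3, N6 is a neutral amine nitrogen that keeps its two methyl groups, and C2 has become the methylene end of a terminal double bond. So C4-C3 forms and C2-N6 breaks, while C9-C2 rises to a double bond and C4-C9 drops to a single bond. C3 ends up holding four different groups: N6, C8, C4 and its hydrogen.

To follow this along the path, we need two conventions. For the numbers that come, here the level is B3LYP-D3(BJ)/def2-SVP in the gas phase, energies are told in electronic energy and a barrier is measured from the minimum at the reactant end of the path, save where something else is named. Charges are IAO charges and bond orders are Wiberg bond orders in the IAO basis.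

Take the atoms of the two bonds that are drawn as changing, C4 with C3 and C2 with N6. In the calculation, the point at 1% of the stretch of the path in which the bonds change has an electronic energy at B3LYP-D3(BJ)/def2-SVP in the gas phase of 2.0 kcal/mol above the minimum at the reactant end of the path, with 3.17 Å for C4-C3 (bond order 0.03), 1.62 Å for C2-N6 (0.80).

How high is the climb? It comes out as a 2.8 kcal/mol barrier at B3LYP-D3(BJ)/def2-SVP in the gas phase, in electronic energy, above the minimum at the reactant end of the path. Beside it stands a 7.7 kcal/mol barrier at ωB97M-V/def2-TZVP//B3LYP-D3(BJ)/def2-SVP in the gas phase, in electronic energy, above the minimum at the reactant end of the path.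

Where does the transition state lie? The transition state comes at 14% of the stretch of the path in which the bonds change.

And do C2-N6 and C4-C3 change together or one after the other? Along the path C4-C3 lags behind C2-N6. C2-N6 reaches half of its change at 22% of the stretch of the path in which the bonds change, and C4-C3 reaches half of its change at 71% of that stretch. Along the path the bonds change in one stage.

Return now to the pair C4-C3 and C2-N6 at a point on the far side of the transition state: the point at 51% of the stretch of the path in which the bonds change has an electronic energy at B3LYP-D3(BJ)/def2-SVP in the gas phase of 5.3 kcal/mol below the minimum at the reactant end of the path, with 2.64 Å for C4-C3 (bond order 0.27), 2.46 Å for C2-N6 (0.17).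

The path goes on beyond the point at 51% of that stretch: the energy there is still 42.3 kcal/mol above the minimum at the product end of the path. The calculation gives a reaction energy of -47.6 kcal/mol at B3LYP-D3(BJ)/def2-SVP in the gas phase, in electronic energy, between the minima at the two ends of the path.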